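`CC[S@@:6]([CH2:2][CH3:3])=[N:7]C(=O)C(OC)OC`

Let me look at what is drawn. Sulfur S6 carries two ethyl groups and a double bond to N7. On N7 sits an acyl group: a carbonyl whose carbon bears a further carbon with two methoxy groups. One ethyl group is labelled. C2 is bonded to S6, C3 is the methyl end beside it, and H3 sits on C3.

Here is the step: `CC[S@@:6]([CH2:2][CH3:3])=[N:7]C(=O)C(OC)OC>>[CH2:3]=[CH2:2].CC[S:6][NH:7]C(=O)C(OC)OC`.

I read the changes off the two sides. H3-N7 forms. H3-C3 breaks. C2-S6 breaks. C3-C2 rises to a double bond, and S6-N7 drops to a single bond. So the two labelled carbons leave as a small alkene, while sulfur keeps its other ethyl group and stays joined to the nitrogen.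

The step drawn here, read from left to right, is a syn elimination of a sulfilimine over five centres, the nitrogen taking the beta hydrogen, giving an alkene and a sulfenamide.

One saddle point lies between these ends, and one word, barrier, covers several numbers for it. How high is it? From which minimum do I count? What becomes of the number when I change the method on the same structures? What becomes of it in a surrounding medium?

I fix my convention now: unless something else is named, barriers are counted from the reactant at its lowest located minimum and given in electronic energy, in the gas phase, at ωB97M-V/def2-TZVP//B3LYP-D3(BJ)/def2-SVP.

The calculation finds a barrier of 34.4 kcal/mol above the reactant at its lowest located minimum, in electronic energy at ωB97M-V/def2-TZVP//B3LYP-D3(BJ)/def2-SVP in the gas phase.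

Now the starting point. The path has a minimum of its own at the reactant end, and I count from that one next. The same saddle point then carries a barrier of 29.0 kcal/mol above the minimum at the reactant end of the path, in electronic energy at ωB97M-V/def2-TZVP//B3LYP-D3(BJ)/def2-SVP in the gas phase.

Next I keep the structures and change the method. One set of structures, the saddle point and the minima on both sides as optimised at B3LYP-D3(BJ)/def2-SVP, gives a barrier in electronic energy above the reactant at its lowest located minimum in the gas phase of 22.7 kcal/mol at B3LYP-D3(BJ)/def2-SVP, 30.1 kcal/mol at M06-2X/6-311+G(d,p), 30.8 kcal/mol at ωB97X-D/6-311+G(d,p), 27.5 kcal/mol at ωB97X-D/def2-SVP and 34.4 kcal/mol at ωB97M-V/def2-TZVP.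

I take the shifts in turn, each against the method that made the geometry. Going from B3LYP-D3(BJ)/def2-SVP to ωB97X-D/def2-SVP//B3LYP-D3(BJ)/def2-SVP, in electronic energy in the gas phase, raises the barrier, counted from the reactant at its lowest located minimum, by 4.8 kcal/mol. Then, going from B3LYP-D3(BJ)/def2-SVP to M06-2X/6-311+G(d,p)//B3LYP-D3(BJ)/def2-SVP, in electronic energy in the gas phase, raises the barrier, counted from the reactant at its lowest located minimum, by 7.4 kcal/mol. Then, going from B3LYP-D3(BJ)/def2-SVP to ωB97X-D/6-311+G(d,p)//B3LYP-D3(BJ)/def2-SVP, in electronic energy in the gas phase, raises the barrier, counted from the reactant at its lowest located minimum, by 8.1 kcal/mol.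

Last comes the surrounding medium, one solvent at a time. For the first solvent I have two continuum models: the barrier, counted from the reactant at its lowest located minimum, rises by 4.0 kcal/mol on the way from the gas phase into a conductor-like polarizable continuum model of acetonitrile, at B3LYP-D3(BJ)/def2-SVP, in electronic energy, and the barrier, counted from the reactant at its lowest located minimum, rises by 3.3 kcal/mol on the way from the gas phase into the SMD (solvation model based on density) continuum model of acetonitrile, at B3LYP-D3(BJ)/def2-SVP, in electronic energy. For the second solvent I again have two: the barrier, counted from the reactant at its lowest located minimum, rises by 2.3 kcal/mol on the way from the gas phase into a conductor-like polarizable continuum model of toluene, at B3LYP-D3(BJ)/def2-SVP, in electronic energy, and the barrier, counted from the reactant at its lowest located minimum, rises by 1.1 kcal/mol on the way from the gas phase into the SMD (solvation model based on density) continuum model of toluene, at B3LYP-D3(BJ)/def2-SVP, in electronic energy.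

Where does the step lead? The step has a -13.3 kcal/mol reaction energy between the minima at the two ends of the path, in electronic energy at B3LYP-D3(BJ)/def2-SVP in the gas phase. The step has a -7.8 kcal/mol reaction energy between the minima at the two ends of the path, in electronic energy at ωB97M-V/def2-TZVP//B3LYP-D3(BJ)/def2-SVP in the gas phase.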